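`Fc1cccc([C:6]#[N+:7][N-:9][C:10]2=[C:5]([CH3:2])CCC2)c1`

On the board we have one bond to break, H2-C2, and one to make, H2-C6, in this reaction: `Fc1cccc([C:6]#[N+:7][N-:9][C:10]2=[C:5]([CH3:2])CCC2)c1>>Fc1cccc(/[CH:6]=[N:7]/[N:9]=[C:10]2/CCC[C:5]2=[CH2:2])c1`. H2 is bonded to the methyl carbon C2, and C2 is attached to C5 of a five-membered carbon ring. C5 is double-bonded to C10, C10 carries N9, N9 is joined to N7, and N7 is triple-bonded to C6, which bears the fluorophenyl ring. Reading along that chain, we see that the drawing asks for more than the move of H2: C2-C5 rises to a double bond, C5-C10 drops to a single bond, C10-N9 rises to a double bond, and N7-C6 goes from triple to double as drawn. The formal charges on N7 and N9 are gone in the product.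

The step drawn here, read from left to right, is a [1,6] shift of hydrogen from a methyl group, cis to the dipole on the far carbon of the vinyl group, to the nitrile carbon of an N-vinyl nitrile imine, giving an azine. This shift is one of two rival steps of this nitrile imine, and this calculation does not show it to beat the other, ring closure to a 4H-pyrazole.

That leaves us with plain questions. How high is the saddle point? From which zero do we count it? And what becomes of the number when we keep the geometries and change the level or the medium?

We fix our convention now: energies are given in electronic energy at ωB97M-V/def2-TZVP//B3LYP-D3(BJ)/def2-SVP in the gas phase and a barrier is counted from the reactant at its lowest located minimum, unless something else is named. The calculation gives this saddle point a 25.9 kcal/mol barrier in electronic energy above the reactant at its lowest located minimum at ωB97M-V/def2-TZVP//B3LYP-D3(BJ)/def2-SVP in the gas phase. The minimum at the reactant end of the path is a second zero for the same saddle point, and from there we read a 23.6 kcal/mol barrier in electronic energy above the minimum at the reactant end of the path at ωB97M-V/def2-TZVP//B3LYP-D3(BJ)/def2-SVP in the gas phase.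

Now we turn to the level of theory. The barrier in electronic energy above the reactant at its lowest located minimum in the gas phase, always with the saddle point and the minima on both sides as optimised at B3LYP-D3(BJ)/def2-SVP, comes to 25.4 kcal/mol at B3LYP-D3(BJ)/def2-SVP, 24.2 kcal/mol at B3LYP-D3(BJ)/6-31G(d), 25.7 kcal/mol at B3LYP-D3(BJ)/def2-TZVP, 25.6 kcal/mol at ωB97X-D/def2-SVP and 25.9 kcal/mol at ωB97M-V/def2-TZVP. Taking the entries one at a time, we begin with the basis set: with B3LYP-D3(BJ)/def2-SVP as the reference, B3LYP-D3(BJ)/6-31G(d)//B3LYP-D3(BJ)/def2-SVP gives a barrier, counted from the reactant at its lowest located minimum, that is 1.2 kcal/mol lower, in electronic energy in the gas phase. Next on the board, with B3LYP-D3(BJ)/def2-SVP as the reference, B3LYP-D3(BJ)/def2-TZVP//B3LYP-D3(BJ)/def2-SVP moves the barrier, counted from the reactant at its lowest located minimum, by no more than 0.3 kcal/mol, in electronic energy in the gas phase: the two values count as about the same. Changing the functional, we write down that with B3LYP-D3(BJ)/def2-SVP as the reference, ωB97X-D/def2-SVP//B3LYP-D3(BJ)/def2-SVP moves the barrier, counted from the reactant at its lowest located minimum, by no more than 0.2 kcal/mol, in electronic energy in the gas phase: the two values count as about the same.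

Last, we surround the molecule with a continuum. At B3LYP-D3(BJ)/def2-SVP, in electronic energy, a conductor-like polarizable continuum model of acetonitrile in place of the gas phase moves the barrier, counted from the reactant at its lowest located minimum, by 0.7 kcal/mol: the two values count as about the same. Beside that entry we note that at B3LYP-D3(BJ)/def2-SVP, in electronic energy, the SMD (solvation model based on density) continuum model of acetonitrile in place of the gas phase moves the barrier, counted from the reactant at its lowest located minimum, by 0.2 kcal/mol: the two values count as about the same. Then we change the solvent, and at B3LYP-D3(BJ)/def2-SVP, in electronic energy, a conductor-like polarizable continuum model of toluene in place of the gas phase moves the barrier, counted from the reactant at its lowest located minimum, by 0.4 kcal/mol: the two values count as about the same. The final entry in this column says that at B3LYP-D3(BJ)/def2-SVP, in electronic energy, the SMD (solvation model based on density) continuum model of toluene in place of the gas phase moves the barrier, counted from the reactant at its lowest located minimum, by 0.4 kcal/mol: the two values count as about the same.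

Where does the step lead? The path has a reaction energy that comes to -23.9 kcal/mol in electronic energy between the minima at the two ends of the path at B3LYP-D3(BJ)/def2-SVP in the gas phase. The step ends with a reaction energy that comes to -31.0 kcal/mol in electronic energy between the minima at the two ends of the path at ωB97M-V/def2-TZVP//B3LYP-D3(BJ)/def2-SVP in the gas phase.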